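Which bonds change in the step `COC(=O)[C:6]([C:7](C(F)F)=[CH2:4])=[N+:9]=[N-:5]>>COC(=O)[C:6]1=[C:7](C(F)F)[CH2:4][N:5]=[N:9]1`, and how high is its barrier? The step drawn here, read from left to right, is a 1,5-electrocyclisation of a vinyldiazo compound to a 3H-pyrazole. C4-N5 is the bond to be made, and the drawing marks no bond as broken outright. In the reactant, C6 carries the methyl ester group, C7 and the diazo unit. Within that unit, N9 stands next to C6 and bears the formal positive charge, while the end atom N5 bears the formal negative charge. C7 carries the difluoromethyl group and a double bond to C4, a methylene end with two hydrogens. C4 and N5 are the two ends of the open chain C4, C7, C6, N9, N5. C4-N5 closes this chain into a five-membered ring. C4-C7 and C6-N9 drop to single bonds, and C7-C6 rises to a double bond. The product carries no formal charges. In its ring, C4 is a saturated carbon with two hydrogens, bonded to N5, and N5 is doubly bonded to N9. One level serves throughout, B3LYP-D3(BJ)/def2-SVP, and the energies are electronic; each barrier stands above the reactant at its lowest located minimum; the structures are the gas-phase ones throughout, and a solvent model is laid on them in single-point calculations. This step's barrier is 29.8 kcal/mol in a conductor-like polarizable continuum model of acetonitrile and 29.3 kcal/mol in the SMD (solvation model based on density) continuum model of acetonitrile; that makes a shift of -0.5 kcal/mol. Looking at all 97 counted steps of this class, the shift of the barrier has -0.6 kcal/mol as its median and -0.7 kcal/mol to -0.3 kcal/mol as the span of eight in ten; this step, itself counted, lies within that span. When a further step of the class is taken up, its barrier in the conductor-like model of acetonitrile less 0.6 kcal/mol stands for the one in the SMD model of acetonitrile; the margin that goes with the estimate is 0.3 kcal/mol, the farthest that the span runs from its median; the margin tells how well the one model's barrier can stand in for the other's, nothing on either model's accuracy. With this step's own numbers the rule reads 29.8 kcal/mol less 0.6 kcal/mol, or 29.2 kcal/mol; the barrier computed in the SMD model of acetonitrile is 29.3 kcal/mol, a distance of 0.1 kcal/mol, inside the margin; had nothing been taken off, 0.5 kcal/mol would lie between the two.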